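`C/[N:4]=[N+:8](\C)[N-:9]C(=O)C(F)(F)F.FC(F)[C:2]#[CH:6]`

Start with a ring of five atoms, N4, N8, N9, C6 and C2: at the saddle point these reacting atoms form the ring that holds every bond change of this step, and the whole reaction reads `C/[N:4]=[N+:8](\C)[N-:9]C(=O)C(F)(F)F.FC(F)[C:2]#[CH:6]>>C[N:4]1[N:8](C)[N:9](C(=O)C(F)(F)F)[CH:6]=[C:2]1C(F)F`.

The step drawn here, read from left to right, is a 1,3-dipolar cycloaddition of an azimine to an alkyne.

What are you looking at on the left? The first molecule, `C/[N:4]=[N+:8](\C)[N-:9]C(=O)C(F)(F)F`, is an open chain of three nitrogen atoms. N4, at one end, carries a methyl group and is joined by a double bond to N8. N8, in the middle, carries the second methyl group and the formal positive charge. N9, at the other end, carries the formal negative charge and a trifluoroacetyl group, bound through its carbonyl carbon.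

And the second molecule? `[CH:6]#[C:2]C(F)F` is a three-carbon alkyne. C2 and C6 share the triple bond; C2 carries a difluoromethyl group and C6 carries a hydrogen atom.

Which atom meets which? Two bonds form, and each joins an end of the nitrogen chain to an end of the triple bond. N4-C2 forms between the nitrogen with the methyl group and the carbon with the difluoromethyl group. N9-C6 forms between the nitrogen with the trifluoroacetyl group and the carbon with the hydrogen atom.

What happens to the bonds already there? N4-N8 drops to a single bond. C2-C6, a triple bond in the alkyne, is a double bond in the product.

What is new in `C[N:4]1[C:2](C(F)F)=[CH:6][N:9](C(=O)C(F)(F)F)[N:8]1C`? It has a five-membered ring of three nitrogen atoms and two carbon atoms, and it is drawn with no formal charges. The methyl groups stay on N4 and N8, the trifluoroacetyl group on N9, the difluoromethyl group on C2 and the hydrogen atom on C6.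

In this class two molecules meet at the saddle point; level, geometries and harmonic frequencies: B3LYP-D3(BJ)/def2-SVP, gas phase; both barriers count from the separated molecules.

Added here is the change in zero-point energy, the energy that a molecule's vibrations keep even at absolute zero.

2.7 kcal/mol in electronic energy, 3.6 kcal/mol with zero-point energy: a correction of +0.9 kcal/mol.

Over 338 counted reactions of the class: a median of +1.0 kcal/mol, +0.7 kcal/mol to +1.3 kcal/mol for four in five.

What to try on a further reaction of the class: add 1.0 kcal/mol, allow a margin of 0.3 kcal/mol; at least four cases in five stayed inside that.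

2.7 kcal/mol plus 1.0 kcal/mol makes 3.7 kcal/mol; computed: 3.6 kcal/mol; the gap, 0.1 kcal/mol, lies inside the margin.

How often such an estimate holds was counted on some computed cases of the class; for further cases it may hold less often.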